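`CC[C@@H]1[C@@H](C=O)[C@H:6]2[N:7]=[N:3][C@@H:5]1[CH:1]=[N:4]2`

Look first at the carbons that carry the change in this bicycle. C5 and C6 are the two bridgeheads, each with one hydrogen. C5 is joined to N3 and C1, and next door to it sits the carbon with the ethyl group. C6 is joined to N7 and N4, and next door to it sits the carbon with the formyl group. Each of the three bridges is two atoms long: N3 and N7, C1 and N4, and the two substituted carbons.

The step as drawn is `CC[C@@H]1[C@@H](C=O)[C@H:6]2[N:7]=[N:3][C@@H:5]1[CH:1]=[N:4]2>>CC[C@@H]1[C@@H](C=O)[CH:6]=[N:4][CH:1]=[CH:5]1.[N:3]#[N:7]`. The step drawn here, read from left to right, is a retro-Diels-Alder loss of dinitrogen from the bicyclic adduct of an azine and an alkene.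

Two bonds break, C5-N3 and N7-C6, and N3 and N7 leave as a molecule of nitrogen, `N#N`. What stays behind is the six-membered ring `CC[C@H]1[CH:5]=[CH:1][N:4]=[CH:6][C@@H]1C=O`. In that ring, C5-C1 rises to a double bond, C6-N4 rises to a double bond, and N4-C1 drops to a single bond. The two carbons with the ethyl and formyl groups keep their bonds as drawn.

For anyone making this ring, the questions are plain. How high is the barrier to losing nitrogen? What is the reaction energy? And how far do these numbers differ from one level to another?

The saddle point and the minima on both sides were optimised at B3LYP-D3(BJ)/def2-SVP, and each other level here is a single point on those structures. The setting, unless another is named: electronic energy, B3LYP-D3(BJ)/def2-SVP, the gas phase; a barrier is measured from the reactant at its lowest located minimum.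

For the geometry's own level, the calculation gives a 7.7 kcal/mol barrier at B3LYP-D3(BJ)/def2-SVP in the gas phase, in electronic energy, above the reactant at its lowest located minimum. The full step from bicycle to ring and nitrogen carries a -28.3 kcal/mol reaction energy at B3LYP-D3(BJ)/def2-SVP in the gas phase, in electronic energy, between the separate, relaxed molecules of the two sides.

Next comes a level that keeps the same basis set and changes the name in front of it. Here the saddle point stands at an 11.4 kcal/mol barrier at PBE0-D3(BJ)/def2-SVP//B3LYP-D3(BJ)/def2-SVP in the gas phase, in electronic energy, above the reactant at its lowest located minimum. For the full step, this single point has a -19.9 kcal/mol reaction energy at PBE0-D3(BJ)/def2-SVP//B3LYP-D3(BJ)/def2-SVP in the gas phase, in electronic energy, between the separate, relaxed molecules of the two sides. In electronic energy in the gas phase, the change from B3LYP-D3(BJ)/def2-SVP to PBE0-D3(BJ)/def2-SVP//B3LYP-D3(BJ)/def2-SVP raises the barrier, counted from the reactant at its lowest located minimum, by 3.7 kcal/mol.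

The last level differs in both name and basis set. On the same structures, the saddle point comes out at a 10.0 kcal/mol barrier at M06-2X/6-311+G(d,p)//B3LYP-D3(BJ)/def2-SVP in the gas phase, in electronic energy, above the reactant at its lowest located minimum. The full step has a -31.7 kcal/mol reaction energy at M06-2X/6-311+G(d,p)//B3LYP-D3(BJ)/def2-SVP in the gas phase, in electronic energy, between the separate, relaxed molecules of the two sides. In electronic energy in the gas phase, the change from B3LYP-D3(BJ)/def2-SVP to M06-2X/6-311+G(d,p)//B3LYP-D3(BJ)/def2-SVP raises the barrier, counted from the reactant at its lowest located minimum, by 2.3 kcal/mol.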